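`C[CH2:2][CH:8](O)[NH:3][C:4](C)(N)[CH3:6]`

In the reactant, C8 carries a hydroxyl group, an ethyl group bound through its methylene carbon C2, and N3. N3 joins C8 to C4, which carries an amino group and two methyl groups, one of them C6 with H6 on it. The step as drawn is `C[CH2:2][CH:8](O)[NH:3][C:4](C)(N)[CH3:6]>>C[C:4](N)=[CH2:6].[H]/[N:3]=[CH:8]\O.C[CH3:2]`. C2-H6 forms, while C6-H6, C4-N3 and C8-C2 break, so one bond forms and three break. C4-C6 rises to a double bond, and C8-N3 rises to a double bond. Throughout, by bond order is meant the Wiberg bond order in the IAO basis, by charge the IAO charge.

From these changes one would expect a fragmentation in which H6 passes from C6 to C2. The forecaster expected C2-H6 to be stretched relative to a normal carbon-hydrogen bond and not yet formed at the transition state. The forecaster reasoned that C8-C2 must be substantially broken to create the imine character on C8 that drives the process. It judged that bond order would fall away exponentially with distance, so that C8-C2 would be further along than C2-H6. The forecaster reasoned that a concerted passage with an unactivated alkyl hydrogen as donor should cost more than one with an allylic or heteroatom-bound hydrogen. The forecaster expected the amino group on C4 and the hydroxyl group on C8 to stabilise the forming double bonds, which would trim the barrier a little below that of a purely hydrocarbon analogue.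

At the transition state the reacting atoms form a ring of six atoms. For the hydrogen in transit, C2-H6 at the transition state, 1.34 Å, is shorter than C6-H6, 1.49 Å. The blind forecast of 1.40 Å for C2-H6 at the transition state came out 0.06 Å too long, which counts as a hit. The carbon-carbon bond that breaks has a C8-C2 distance of 1.53 Å at the reactant end of the path, set against a C8-C2 distance of 2.51 Å at the transition state. The forecast of 2.15 Å for C8-C2 came out 0.36 Å too short. On the other side of N3, the optimised structures have a C4-N3 distance of 1.47 Å at the reactant end of the path and a C4-N3 distance of 1.57 Å at the transition state.

How far has each bond come? C8-C2 has made 78% of its change in bond order, and C2-H6 has made 57% of its change in bond order. The blind forecast that C8-C2 would be further along than C2-H6 at the transition state holds: at the transition state, C8-C2 is further along than C2-H6. Of the two bonds to H6, C6-H6 has made 58% of its change in bond order at the transition state, and along the path C6-H6 and C2-H6 change together. For the bond to nitrogen, C4-N3 has made 19% of its change in bond order at the transition state, and along the path C4-N3 lags behind C8-C2. The transition state shows C4-C6 with a bond order of 1.09 at the transition state and C8-N3 with a bond order of 1.43.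

What happens to the charges on the two carbons that exchange H6? The carbon receiving it has -0.25 e on C2 at the reactant end of the path and -0.42 e on C2 at the transition state. The carbon giving it up has -0.40 e on C6 at the reactant end of the path and -0.53 e on C6 at the transition state.

Where does the saddle point lie between the two ends? On average the four forming and breaking bonds stand at 53% of their change in bond order, and this is a central transition state. Along the whole route, the path runs in one stage.

How high is the climb? Energies are given in electronic energy at B3LYP-D3(BJ)/def2-SVP in the gas phase, unless something else is named, and a barrier is counted from the minimum at the reactant end of the path. The calculation gives a barrier of 92.8 kcal/mol in electronic energy above the minimum at the reactant end of the path at B3LYP-D3(BJ)/def2-SVP in the gas phase. The blind forecast of 55.0 kcal/mol for the barrier in electronic energy above the minimum at the reactant end of the path at B3LYP-D3(BJ)/def2-SVP in the gas phase came out 37.8 kcal/mol too low. The step closes with a 19.8 kcal/mol reaction energy in electronic energy between the minima at the two ends of the path at B3LYP-D3(BJ)/def2-SVP in the gas phase. For steps of this kind the more reliable ωB97M-V/def2-TZVP puts the barrier about 8 kcal/mol higher than B3LYP-D3(BJ)/def2-SVP does, which would make it about 101 kcal/mol for this step.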